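How does this step run, and how high is its barrier: `N[C:6](O)=[O:4].C#[C:1][C:9](=O)O>>C#[C:1][C:6](N)(O)[O:4][C:9](=O)O`?

Let us read the drawing slowly, starting with what sits on the reacting atoms. In `N[C:6](O)=[O:4]`, C6 carries an amino group and a hydroxyl group, and it is double-bonded to O4. In `C#[C:1][C:9](=O)O`, C1 is the inner carbon of the alkyne, and it is joined to C9. That C9 is the carbon of a carboxyl group, with one doubly bonded oxygen and one hydroxyl group on it. Now look at the other side of the arrow. In `C#[C:1][C:6](N)(O)[O:4][C:9](=O)O`, C6 carries the amino group, the hydroxyl group, O4 and C1, and O4 links C6 to C9. The triple bond is drawn on both sides, and the carboxyl carbon keeps its doubly bonded oxygen and its hydroxyl group.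

So you can name the changes from the drawing alone. C6-C1 forms, O4-C9 forms, C9-C1 breaks, and C6-O4 drops to a single bond. At the transition state the reacting atoms make a ring of four atoms: C1, C6, O4 and C9.

Here is what a forecaster expected from these structures. The forecaster reasoned that O4 would be the nucleophilic end of the carbonyl. It thought the amino and hydroxyl groups on C6 would make O4 more electron-rich. It judged that C9 would be the most electrophilic site in the other partner. It reasoned that O4 should therefore start to bond to C9 before anything else happened. The forecaster expected C9-C1 to loosen only when that contact was largely made. C1 would then close onto C6. It concluded that the transition state would be late, since the stretching of a strong carbon-carbon bond should dominate it. It judged that the path would run in two stages, since the oxygen-carbon bond should run clearly ahead of the other changes. The forecaster reasoned that a carbon-carbon bond would have to break with no catalyst. It expected little driving force from the product, and it made its estimate of the barrier from those two points.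

Now we walk along the path, and two conventions come first. Unless something else is named, an energy here is an electronic energy at B3LYP-D3(BJ)/def2-SVP in the gas phase, and a barrier is counted from the complex of the two partners. Bond orders are Wiberg bond orders in the IAO basis.

What should you look at on the climb? Keep your eye on the three bonds around C1 and C9. 25% into the stretch of the path in which the bonds change, the electronic energy at B3LYP-D3(BJ)/def2-SVP in the gas phase stands at 45.9 kcal/mol above the complex of the two partners; C6-C1 is 2.54 Å long (bond order 0.02), O4-C9 is 1.81 Å long (0.31), C9-C1 is 1.81 Å long (0.75).

Where does the transition state lie? The transition state lies at 53% of the stretch of the path in which the bonds change. The blind forecast that the transition state would be late does not hold: judged by how far the bond changes have come, the transition state is central.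

How high is that point? For this saddle point the calculation gives a barrier in electronic energy above the complex of the two partners at B3LYP-D3(BJ)/def2-SVP in the gas phase that comes to 67.8 kcal/mol. Beside it stands a barrier in electronic energy above the complex of the two partners at ωB97M-V/def2-TZVP//B3LYP-D3(BJ)/def2-SVP in the gas phase that comes to 68.1 kcal/mol. The blind forecast of 60.0 kcal/mol for the barrier in electronic energy above the complex of the two partners at B3LYP-D3(BJ)/def2-SVP in the gas phase came out 7.8 kcal/mol too low.

And do the bonds change together or one after the other? Take each bond in turn. O4-C9 reaches half of its change at 41% of the stretch of the path in which the bonds change. C9-C1 reaches half of its change at 41% of that stretch. C6-C1 reaches half of its change at 68% of that stretch. Then compare the bonds at the saddle point itself: O4-C9 is further along than C6-C1 at the transition state, and at the transition state, C9-C1 is further along than C6-C1. The blind forecast that O4-C9 would change before C9-C1 along the path stays open: the calculation does not settle it. Now the shape of the path: the forecast that the path would run in two stages does not hold: the path runs in one stage.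

On the descent, look again at C6-C1, O4-C9 and C9-C1. 99% into the stretch of the path in which the bonds change, the electronic energy at B3LYP-D3(BJ)/def2-SVP in the gas phase stands at 26.7 kcal/mol above the complex of the two partners; C6-C1 is 1.59 Å long (bond order 0.92), O4-C9 is 1.37 Å long (0.96), C9-C1 is 2.54 Å long (0.01). The point at 99% of that stretch is not the path's end: its energy stands 17.5 kcal/mol above the minimum at the product end of the path. The step as a whole has a 9.2 kcal/mol reaction energy in electronic energy between the minima at the two ends of the path at B3LYP-D3(BJ)/def2-SVP in the gas phase.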